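Let us mark the bonds that have to change in `CC(=O)OC[C:7](=[S:1])[O:9][c:5]1ccccc1>>CC(=O)OC[C:7]([S:1][c:5]1ccccc1)=[O:9]`: C5-S1 forms and C5-O9 breaks. As drawn, from left to right, this step is a 1,3 shift of an aryl group from oxygen to sulfur in O-aryl thiono compounds. C5 is the ring carbon through which the phenyl group is attached, and the whole ring travels with it from O9 to S1. Over on the other side of the drawing, C7 is bonded to both of those atoms: O9-C7 rises to a double bond and C7-S1 drops to a single bond. C7 also bears a methylene group, and that methylene carries the acetate ester group.

That leaves us with several open questions. How far from C5 do O9 and S1 stand at the saddle point? How far has each bond come there? What happens to the charge on the atoms involved? And how high is the climb?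

Let us take the distances to begin with. Our starting length is C5-O9 at 1.40 Å at the reactant end of the path, and our finishing length is C5-S1 at 1.78 Å at the product end of the path. The saddle point shows 2.32 Å for C5-S1 and 1.89 Å for C5-O9 at the transition state.

Now for the progress of each bond. By bond order is meant the Wiberg bond order in the IAO basis, by charge the IAO charge, at B3LYP-D3(BJ)/def2-SVP. C5-S1 has made 51% of its change in bond order at the transition state, and C5-O9 has made 56% of its change in bond order. Around C7, the calculation has an O9-C7 bond order of 1.49 and a C7-S1 bond order of 1.39.

Where does this place the saddle point between the two ends? The transition state is central, and the path has a single stage.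

What about the charge on the two atoms that exchange the ring? For O9, we set a charge of -0.28 e on O9 at the reactant end of the path beside a charge of -0.36 e on O9 at the transition state. For S1, we set a charge of -0.12 e on S1 at the reactant end of the path beside a charge of -0.04 e on S1 at the transition state.

Now we can turn to the energy. What follows is electronic energy at ωB97M-V/def2-TZVP on geometries from B3LYP-D3(BJ)/def2-SVP in the gas phase, with each barrier counted from the minimum at the reactant end of the path, wherever nothing else is named. The climb comes out as a 44.6 kcal/mol barrier at ωB97M-V/def2-TZVP//B3LYP-D3(BJ)/def2-SVP in the gas phase, in electronic energy, above the minimum at the reactant end of the path.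

And where does the step end? The calculation arrives at a reaction energy of -11.7 kcal/mol at ωB97M-V/def2-TZVP//B3LYP-D3(BJ)/def2-SVP in the gas phase, in electronic energy, between the minima at the two ends of the path.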